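`CN(C)[c:9]1nc[cH:2][n:4][n:6]1.c1coc(C[C:5]#[CH:1])n1`

I start with the bonds. C9-C5 and C2-C1 have to form, and C9-N6 and N4-C2 have to break, in `CN(C)[c:9]1nc[cH:2][n:4][n:6]1.c1coc(C[C:5]#[CH:1])n1>>CN(C)[c:9]1nc[cH:2][cH:1][c:5]1Cc1ncco1.[N:4]#[N:6]`. I read the left partner now. `CN(C)[c:9]1nc[cH:2][n:4][n:6]1` has a six-membered ring with three nitrogens. C9 carries the dimethylamino group. C2 carries a hydrogen and lies across the ring from C9. N6 and N4 lie between them on one side, joined to each other. Now the right partner. In `[CH:1]#[C:5]Cc1ncco1`, C1 is the terminal alkyne carbon with its hydrogen. C5 is the inner alkyne carbon, and it carries the methylene group that leads to the five-membered ring. I pair the ends. C5 bonds to C9. C1 bonds to C2. N4 and N6 leave the ring as `N#N`. The other product is `CN(C)c1ncccc1Cc1ncco1`, whose ring has six atoms and one nitrogen.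

I name the step. As drawn, from left to right, this step is a Diels-Alder reaction of a triazine or pyridazine with an alkyne in which dinitrogen leaves in the same kinetic step. From the saddle point the path followed at this level leads down to the aromatic ring and dinitrogen and passes the bicyclic adduct's geometry without stopping at a minimum.

Two things stay open: where the transition state lies, and how the four bonds share out the change. I fix my conventions. The setting, unless another is named: electronic energy, B3LYP-D3(BJ)/def2-SVP, the gas phase, with a barrier measured from the complex of the two partners. Bond orders are Wiberg bond orders in the IAO basis and charges are IAO charges.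

Where does the transition state lie? 17% of the stretch of the path in which the bonds change lies before the transition state. I turn to C9-C5 and C2-C1, then to C9-N6 and N4-C2. 17% of the way along the stretch of the path in which the bonds change, the electronic energy at B3LYP-D3(BJ)/def2-SVP in the gas phase lies 29.7 kcal/mol above the complex of the two partners; C9-C5 measures 2.39 Å (bond order 0.23), C2-C1 measures 1.93 Å (0.49), C9-N6 measures 1.40 Å (1.17), N4-C2 measures 1.40 Å (1.19). The computed climb comes out as a 29.7 kcal/mol barrier in electronic energy above the complex of the two partners at B3LYP-D3(BJ)/def2-SVP in the gas phase, and beside it stands a 31.9 kcal/mol barrier in electronic energy above the complex of the two partners at ωB97M-V/def2-TZVP//B3LYP-D3(BJ)/def2-SVP in the gas phase.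

How far have the four bonds come at the transition state? The four forming and breaking bonds have made 20% of their change in bond order at the transition state, on average: by that measure (under 40% early, over 60% late) it is early; where it lies on the way, in per cent of the stretch, is another measure. Next I compare C2-C1 with C9-C5. C2-C1 is further along than C9-C5 at the transition state.

Do the four bonds change together or one after the other? Along the path C2-C1 changes before C9-N6, and along the path N4-C2 lags behind C9-C5. I want a mark for each bond. For the two bonds that form, C2-C1 has made half of its change by 25% of the stretch of the path in which the bonds change, and C9-C5 has made half of its change by 39% of that stretch. For the two bonds that break, N4-C2 has made half of its change by 65% of that stretch, and C9-N6 has made half of its change by 67% of that stretch. Along the path N4-C2 and C9-N6 change together. The path runs in two stages through a single transition state, with no minimum between them.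

I return to C9-C5, C2-C1, C9-N6 and N4-C2 again. 100% of the way along the stretch of the path in which the bonds change, the electronic energy at B3LYP-D3(BJ)/def2-SVP in the gas phase lies 53.3 kcal/mol below the complex of the two partners; C9-C5 measures 1.43 Å (bond order 1.22), C2-C1 measures 1.41 Å (1.36), C9-N6 measures 2.26 Å (0.09), N4-C2 measures 2.30 Å (0.09). The path goes on beyond the point at 100% of that stretch: the energy there is still 32.0 kcal/mol above the minimum at the product end of the path. The calculation gives a -85.3 kcal/mol reaction energy in electronic energy between the minima at the two ends of the path at B3LYP-D3(BJ)/def2-SVP in the gas phase.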